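`COC[C:8](=[CH2:7])[CH2:4][N+:9](C)(C)[O-:5]`

Two methyl groups, the oxygen O5 and the methylene carbon C4 sit on the nitrogen N9 in the reaction as drawn, `COC[C:8](=[CH2:7])[CH2:4][N+:9](C)(C)[O-:5]>>COC[C:8]([CH2:7][O:5][N:9](C)C)=[CH2:4]`. As drawn, from left to right, this step is a [2,3]-Meisenheimer rearrangement of an allylic amine oxide. N9 thus has four neighbours, three of them carbon, and carries a formal positive charge, while O5 is bonded to N9 alone and carries a formal negative charge, so the reactant is neutral overall. C4 bears two hydrogens and links N9 to C8. C8 is an alkene carbon without hydrogen: its three neighbours are C4, the terminal methylene carbon C7 to which it is double-bonded, and the methylene carbon of a methoxymethyl group. C7 bears two hydrogens and has no other heavy neighbour. The labelled atoms therefore form an open chain, with O5 at one end, then N9, C4 and C8, and C7 at the other end. O5 and C7 are unbonded in the reactant, and the methoxymethyl group and the two methyl groups stand outside this chain. Across the step, C7-O5 forms and joins the two ends of the chain, and C4-N9 breaks, which detaches C4 from the nitrogen. In the same step, C8-C4 rises to a double bond and C7-C8 drops to a single bond. The nitrogen-oxygen bond is drawn on both sides, as are the bonds to the two methyl groups and every bond of the methoxymethyl group. The product `[CH2:4]=[C:8](COC)[CH2:7][O:5][N:9](C)C` has C4 as its terminal methylene carbon, and C7 now bears O5, which in turn bears N9 with its two methyl groups; both formal charges are absent from it. Both barriers count from the reactant at its lowest located minimum, at B3LYP-D3(BJ)/def2-SVP, with geometries and harmonic frequencies of that level, as an ideal gas at 298.15 K and 1 atm; in this class one molecule passes through the saddle point. From electronic to Gibbs free energy a barrier adds three changes: zero-point energy, thermal enthalpy, and entropy times minus the temperature. This reaction's barrier: 14.7 kcal/mol in electronic energy, 13.0 kcal/mol in free energy; the correction is -1.7 kcal/mol. Over 33 counted reactions of the class: a median of -0.9 kcal/mol, -1.8 kcal/mol to -0.3 kcal/mol for four in five; here it lies inside that range. Taking 0.9 kcal/mol off the electronic barrier of each of these reactions gave the one in free energy to within 0.9 kcal/mol in at least four cases in five: the margin to keep. Here: 14.7 kcal/mol less 0.9 kcal/mol leaves 13.8 kcal/mol, against 13.0 kcal/mol computed: 0.8 kcal/mol apart, inside the margin. On the same geometries the more reliable ωB97M-V/def2-TZVP gives this step an electronic barrier of 25.3 kcal/mol.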